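`[CH:9]#[N+:4][S-:2].CO[CH:5]=[CH2:7]>>CO[C@H:5]1[S:2][N:4]=[CH:9][CH2:7]1`

`[CH:9]#[N+:4][S-:2].COC(=O)[CH:5]=[CH2:7]>>COC(=O)[C@H:5]1[S:2][N:4]=[CH:9][CH2:7]1`

One class holds both reactions shown: taken from left to right as drawn, either one is a 1,3-dipolar cycloaddition of a nitrile sulfide to an alkene.

One group separates the two drawings: the methoxy member has a methoxy group on C5, where the methoxycarbonyl member has a methoxycarbonyl group. On the left-hand side of each stands the same nitrile sulfide, its chain C9, N4, S2 carrying a plus charge on N4 and a minus charge on S2, beside an alkene with C5 doubly bonded to the methylene end C7. On the right-hand side stands one molecule with a five-membered ring and no formal charges. The ring runs S2, N4, C9, C7, C5 and back to S2. In both members C9-C7 forms and S2-C5 forms. C7-C5 drops to a single bond. C9-N4, triple on the left, stands as a double bond on the right. The changed group sits directly on C5, an atom that takes a new bond: on the alkene carbon on the left, on the ring carbon bonded to S2 and C7 on the right. In the methoxy member the link to C5 runs through oxygen, in the methoxycarbonyl member through the carbonyl carbon.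

Two reaction energies within 1.0 kcal/mol of each other are too close to call; otherwise the more negative one is named as the lower; the four reaction energies are electronic energies, computed for the gas phase; for both members the reaction energy is taken between the separate, relaxed molecules of the two sides, right-hand side less left-hand side; at neither level is a structure relaxed again: reactants and products stand as optimised at B3LYP-D3(BJ)/def2-SVP. The methoxy member's reaction energy at M06-2X/def2-TZVP amounts to -46.9 kcal/mol, the methoxycarbonyl member's to -48.3 kcal/mol: the methoxycarbonyl member is lower in reaction energy by 1.4 kcal/mol. At ωB97M-V/def2-TZVP the reaction energy of the methoxy member is -52.0 kcal/mol and that of the methoxycarbonyl member -53.1 kcal/mol; the difference comes to 1.1 kcal/mol, and the lower value belongs to the methoxycarbonyl member. Run the methoxycarbonyl member's reaction forwards and the methoxy member's backwards, on paper: the energy of that exchange is the methoxycarbonyl member's reaction energy less the methoxy member's. Putting ωB97M-V/def2-TZVP in place of M06-2X/def2-TZVP shifts the methoxy member's reaction energy by -5.1 kcal/mol and the methoxycarbonyl member's by -4.8 kcal/mol: the difference goes from -1.4 kcal/mol to -1.1 kcal/mol, a change of 0.3 kcal/mol. In this class, where 1,131 pairs of 621 reactions are counted, the median sizes are 6.0 kcal/mol for the shift of a reaction energy and 0.4 kcal/mol for the change of a difference; in eight pairs out of ten the change stays at 0.8 kcal/mol or less; a lower member can be named at M06-2X/def2-TZVP in 890 pairs: at ωB97M-V/def2-TZVP the same member is lower in 823, the other in none, and the call is too close in 67; that count includes this pair. Given a further pair from this class, the difference at M06-2X/def2-TZVP is kept as the estimate at ωB97M-V/def2-TZVP, with 0.8 kcal/mol either way covering eight cases out of ten; the ranking is kept in 823 of 890 ranked pairs; the 0.4 kcal/mol of a difference compares with 6.0 kcal/mol for a reaction energy on its own: at least double; what is measured is the change of level, not the error of either level. This pair: a change of 0.3 kcal/mol in the difference, within the 0.8 kcal/mol that covers eight pairs in ten; the methoxycarbonyl member stays the lower member, at M06-2X/def2-TZVP and at ωB97M-V/def2-TZVP.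

How often such an estimate holds was counted on some computed cases of the class; for further cases it may hold less often.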